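`CCO/[C:3]([C:9](C(F)(F)F)=[O:2])=[C:6](\C)[O:1][C:7](C)=O`

An acetyl group sits on O1 in `CCO/[C:3]([C:9](C(F)(F)F)=[O:2])=[C:6](\C)[O:1][C:7](C)=O>>CCO/[C:3](=[C:9](\C(F)(F)F)[O:2][C:7](C)=O)[C:6](C)=[O:1]`, with C7 as its carbonyl carbon. C7 bears a methyl group and a doubly bonded oxygen, and its third bond goes to O1. O1 links this acetyl group to C6, which bears a methyl group and is joined by a double bond to C3. C3 bears an ethoxy group and is singly bonded to C9. C9 is a ketone carbon with O2 as its carbonyl oxygen and a trifluoromethyl group as its other substituent. The reactant is an enol acetate whose alkene carbon C3 holds a trifluoroacetyl group. O1 and O2 stand at the two ends of the chain O1, C6, C3, C9, O2. In the reaction, O2-C7 forms and O1-C7 breaks, and the acetyl group passes from O1 to O2. C3-C9 rises to a double bond, C3-C6 drops to a single bond, C6-O1 rises to a double bond, and O2-C9 drops to a single bond. The product is a new enol acetate at C9, which now bears O2 with the acetyl group on it, and C6 is now a ketone carbon with O1 as its carbonyl oxygen.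

The numbers of 34 reactions of our own computing, each, as drawn, a 1,5-shift of an acyl group between the two oxygens of an enol ester of a 1,3-dicarbonyl compound, stand together on a card (a summary in numbers, counted over reactions of one class) of this reaction's class; without exception they start from an enol ester, carbonate, thiocarbonate or carbamate formed at the acetyl group of a 1,3-diketone or the formyl group of a 3-oxoaldehyde. Electronic energies throughout, at ωB97M-V/def2-TZVP//B3LYP-D3(BJ)/def2-SVP in the gas phase; barriers are measured from the minimum at the reactant end of the path. Eight of ten barriers of the card lie between 13.8 kcal/mol and 17.5 kcal/mol; the median is 14.8 kcal/mol. The card's test on itself: each member is left out in turn and given the median of the others; the mean absolute error is 1.5 kcal/mol, and 71% of the estimates lie within two kcal/mol. Estimated from the other members alone, this reaction's barrier is 14.8 kcal/mol. The barrier that the calculation finds for this reaction is 17.2 kcal/mol. That lies inside the span of the card's middle eight tenths. The estimate stands 2.4 kcal/mol too low, which is larger than the 1.5 kcal/mol that the card errs by on the mean. At the saddle point, for O2-C7 the card's middle eight tenths run from 1.71 Å to 1.79 Å, the card's estimate is 1.75 Å, the calculated length 1.76 Å; for O1-C7 the card's middle eight tenths run from 1.70 Å to 1.80 Å, the card's estimate is 1.76 Å, the calculated length 1.77 Å.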